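Two neutral molecules stand on each side of the arrow: `[CH3:4][OH:9].C[C@H](C(F)(F)F)[CH:2]=[O:8]>>[CH2:4]=[O:9].C[C@H](C(F)(F)F)[CH2:2][OH:8]`. As drawn, from left to right, this step is an uncatalysed transfer of two hydrogens from an alcohol to a carbonyl group. The alcohol is methanol, `[CH3:4][OH:9]`. Its carbon, C4, bears three hydrogens, one of them named H4, and is bonded to the hydroxyl oxygen O9, which carries H9. The carbonyl compound is the aldehyde `C[C@H](C(F)(F)F)[CH:2]=[O:8]`. Its carbonyl carbon, C2, bears one hydrogen, a double bond to O8 and one carbon neighbour. That neighbour is a stereocentre with a hydrogen, a methyl group and a trifluoromethyl group, and the three fluorine atoms stand on a carbon two bonds from C2. No fluorine stands on a reacting atom. None of the bonds at the stereocentre changes in the reaction, and its configuration is drawn unchanged on the right.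

Six atoms carry the changes: H4, H9, C4 and O9 in methanol, C2 and O8 in the aldehyde. Two bonds break, both in methanol: H4-C4 and O9-H9. Two bonds form, both to atoms of the aldehyde: H4-C2 and H9-O8. H4 is bonded to carbon on both sides of the arrow, to C4 on the left and to C2 on the right. H9 is bonded to oxygen on both sides, to O9 on the left and to O8 on the right. C4-O9 rises to a double bond, and C2-O8 drops to a single bond. No carbon-carbon bond forms or breaks, and no bond joins the two molecules on the right. New on the right are formaldehyde, `[CH2:4]=[O:9]`, in which C4 bears two hydrogens and a double bond to O9, and the primary alcohol `C[C@H](C(F)(F)F)[CH2:2][OH:8]`, in which C2 bears two hydrogens and O8 carries the former H9.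

Both barriers count from the separated molecules, at B3LYP-D3(BJ)/def2-SVP, with geometries and harmonic frequencies of that level, as ideal gases at 298.15 K and 1 atm each; in this class two molecules meet at the saddle point. Added here are the changes in zero-point energy and thermal enthalpy and the entropy term, which is minus the temperature times the change in entropy. A correction of +9.8 kcal/mol leads from 19.6 kcal/mol in electronic energy to 29.4 kcal/mol in free energy. Two molecules become one unit at the saddle point, so free motion turns into vibration: the entropy term alone comes to +13.1 kcal/mol. Over 91 counted reactions of the class: a median of +9.7 kcal/mol, +8.9 kcal/mol to +10.4 kcal/mol for four in five; here it lies inside that range. Adding 9.7 kcal/mol to the electronic barrier of each of these reactions gave the one in free energy to within 0.8 kcal/mol in at least four cases in five: the margin to keep. For this reaction the sum is 29.3 kcal/mol, the computed barrier 29.4 kcal/mol: a gap of 0.1 kcal/mol, inside the margin. With the geometries unchanged, a better level, ωB97M-V/def2-TZVP, gives this step an electronic barrier of 29.0 kcal/mol.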